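`C=C/[CH:9]=[CH:3]\[CH:6]=[CH:2]/[CH2:1]c1cccc(C#N)c1>>C=C[CH2:9]/[CH:3]=[CH:6]\[CH:2]=[CH:1]\c1cccc(C#N)c1`

`C=C/[CH:9]=[CH:3]\[CH:6]=[CH:2]/[CH2:1]C1CCC1>>C=C[CH2:9]/[CH:3]=[CH:6]\[CH:2]=[CH:1]\C1CCC1`

Taken from left to right as drawn, each of the two reactions is a [1,5]-sigmatropic hydrogen shift.

The two reactions differ in one group, the one on C1: a 3-cyanophenyl group in the 3-cyanophenyl member, a cyclobutyl group in the cyclobutyl member. The former is a benzene ring of six carbon atoms bearing a cyano group, the latter a saturated ring of four carbon atoms. On the left-hand side of each reaction stands an open chain of seven carbon atoms with three carbon-carbon double bonds. A vinyl unit is bonded to C9 at one end of the stretch of atoms that react, and at the other end lies C1, a methylene carbon that holds H1. The right-hand side is an isomer of that chain, and there C9 is the methylene carbon. H1-C9 forms and H1-C1 breaks. C1-C2 rises to a double bond, as does C6-C3. C2-C6 drops to a single bond, and so does C3-C9. In both members the group is bonded directly to C1, so on each side it stands on an atom whose bonds change: on the left-hand side on the methylene carbon, on the right-hand side on a carbon of the new C1-C2 double bond. The cyano group of the 3-cyanophenyl member stands on the ring, at the meta position with respect to C1.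

The level B3LYP-D3(BJ)/def2-SVP and the gas phase are common to the four reaction energies; either member's reaction energy is a difference between the reactant and the product, each at its lowest located minimum: right-hand side less left-hand side; reaction energies are ranked with their signs, the more negative being the lower, and not ranked at 1.0 kcal/mol or less apart; reactants and products keep the structures optimised at B3LYP-D3(BJ)/def2-SVP, where their harmonic frequencies are computed as well; the conditions behind a free energy are an ideal gas at 1 atm for each molecule, and 298.15 K. The 3-cyanophenyl member's reaction energy in electronic energy amounts to 1.2 kcal/mol, the cyclobutyl member's to 4.9 kcal/mol: the 3-cyanophenyl member is lower in reaction energy by 3.7 kcal/mol. Taken in free energy, the reaction energy is 1.0 kcal/mol in the 3-cyanophenyl member's case and 4.0 kcal/mol in the cyclobutyl member's, so that the 3-cyanophenyl member lies 3.0 kcal/mol lower. Run the cyclobutyl member's reaction forwards and the 3-cyanophenyl member's backwards, on paper: the energy of that exchange is the cyclobutyl member's reaction energy less the 3-cyanophenyl member's. The 3-cyanophenyl member's reaction energy shifts by -0.2 kcal/mol between electronic energy and free energy; the cyclobutyl member's shifts by -0.9 kcal/mol; that takes the difference from +3.7 kcal/mol to +3.0 kcal/mol: a change of 0.7 kcal/mol. In this class, where 206 pairs of 137 reactions are counted, the median sizes are 0.4 kcal/mol for the shift of a reaction energy and 0.4 kcal/mol for the change of a difference; in eight pairs out of ten the change stays at 0.8 kcal/mol or less; a lower member can be named in electronic energy in 120 pairs: in free energy the same member is lower in 101, the other in none, and the call is too close in 19; this pair was itself counted for the class. If a pair is a new one of this class, no correction is applied: the difference in electronic energy is taken over in free energy, and eight times out of ten that misses by 0.8 kcal/mol or less; the lower member stays the lower in 101 of 120 pairs that can be ranked; in this class one reaction energy alone shifts no more than a difference changes: 0.4 kcal/mol against 0.4 kcal/mol in the median; the 0.8 kcal/mol reflects how the differences scatter, not how accurate the harmonic treatment is. For this pair the rule is off by 0.7 kcal/mol, a miss within the 0.8 kcal/mol that covers eight pairs in ten; the ranking is the same both times: the 3-cyanophenyl member lies lower in electronic energy and in free energy.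

How often such an estimate holds was counted on some computed cases of the class; for further cases it may hold less often.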